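`CC(=O)Oc1cc[c:2]([N:8]=[N+:4]=[N-:3])[n:6]c1`

N6-N3 is the bond to make: the ring nitrogen N6 closes onto the terminal azide nitrogen N3. Nothing has to be broken outright in this step. C2-N8, drawn as a single bond from the ring carbon to the azide, gains double-bond character. N4-N3 is drawn as a double bond in the azide and as a bond of the new ring in the product, and its computed bond order goes down along the way.

Now the molecule itself. The reactant is `CC(=O)Oc1ccc(N=[N+]=[N-])nc1`, and with labels it reads `CC(=O)Oc1cc[c:2]([N:8]=[N+:4]=[N-:3])[n:6]c1`. It is a six-membered pyridine ring with the azide on C2, and C2 is the ring neighbour of N6. The azide chain runs from C2 through N8 and N4 to N3. As drawn, N4 carries the formal plus charge and N3 the formal minus charge, so the molecule is neutral overall. N6 carries no substituent.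

The only other group is the acetoxy group, attached through its oxygen to the ring carbon opposite C2. That carbon lies three bonds from C2 and two bonds from N6.

The product is `CC(=O)Oc1ccc2nnnn2c1`, labelled `CC(=O)Oc1cc[c:2]2[n:8][n:4][n:3][n:6]2c1`. One molecule goes in and one comes out, with the same atoms. The new five-membered ring holds C2, N8, N4, N3 and N6, which makes four nitrogens and one carbon. It shares C2 and N6 with the six-membered ring, so N6 is now a fusion atom bonded to three ring neighbours. The formal charges of the azide are gone from the drawing. The acetoxy group stays on its original carbon, untouched, and that carbon now lies two bonds from the fusion nitrogen N6.

53 reactions that we have computed ourselves make up a card of this reaction's class: each, as drawn, an azide-tetrazole ring closure, each with a path that joins its two ends; all of them start from a 2-azidopyridine with a group at position 5. At ωB97M-V/def2-TZVP//B3LYP-D3(BJ)/def2-SVP in the gas phase, all energies are electronic; a barrier counts from the minimum at the reactant end of the path. The card's barriers have a median of 20.2 kcal/mol; eight of ten lie between 19.9 kcal/mol and 20.5 kcal/mol. With each member left out in turn, the median of the others misses its barrier by 0.2 kcal/mol on the mean and comes within two kcal/mol for 100% of them. Made without this reaction, the estimate is 20.2 kcal/mol. The calculation gives a barrier of 20.0 kcal/mol. This barrier lies at the lower edge of the span in which eight of ten of the card's barriers lie. The estimate came out 0.2 kcal/mol too high, a miss about as large as the card's mean error of 0.2 kcal/mol. At the saddle point, for N6-N3 the card's middle eight tenths run from 1.97 Å to 1.98 Å, the card's estimate is 1.98 Å, the calculated length 1.98 Å. The saddle point is early, judged by how far the bond changes have come.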